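`Br[C:3]([CH:2]=[CH2:5])=[CH2:8].COC[CH:7]=[O:6]`

The bonds change within a ring of six atoms: C5, C2, C3 and C8 of the diene `C=CC(=C)Br`, and C7 and O6 of the aldehyde `COCC=O`. Written with its labels, the step is `Br[C:3]([CH:2]=[CH2:5])=[CH2:8].COC[CH:7]=[O:6]>>COC[C@@H:7]1[CH2:5][CH:2]=[C:3](Br)[CH2:8][O:6]1`. Two bonds form, C5-C7 and C8-O6. C2-C3 rises to a double bond, while C5-C2, C3-C8 and C7-O6 each drop to a single bond. The bromine stays on C3 and the methoxymethyl group stays on C7, so the product `COC[C@@H]1CC=C(Br)CO1` is a six-membered ring that holds one oxygen. The transition state located for this step is the exo one.

How high is the barrier of this single saddle point? From which starting point is it counted, and what does each level of theory make of the same geometries? An energy convention is needed at this point: the level is ωB97M-V/def2-TZVP//B3LYP-D3(BJ)/def2-SVP in the gas phase and the energies are given in electronic energy, unless something else is named; a barrier is counted from the separated molecules. Under that convention the calculation finds a 25.5 kcal/mol barrier in electronic energy above the separated molecules at ωB97M-V/def2-TZVP//B3LYP-D3(BJ)/def2-SVP in the gas phase.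

The starting point of the count comes next. Two molecules that meet offer a second place from which to count. The climb then comes out as a 28.0 kcal/mol barrier in electronic energy above the complex of the two partners at ωB97M-V/def2-TZVP//B3LYP-D3(BJ)/def2-SVP in the gas phase. How far apart do the two starting points lie? In the optimised structures, counted from the complex of the two partners the barrier in electronic energy at B3LYP-D3(BJ)/def2-SVP in the gas phase is 3.3 kcal/mol higher than counted from the separated molecules. The depth of the complex is no sharp number here: in a double-zeta basis close partners borrow each other's basis functions, and that lowers both the complex and the transition state by a few kcal/mol against the separated molecules.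

The remaining question concerns the level of theory. With the structures kept fixed, on the geometries optimised at B3LYP-D3(BJ)/def2-SVP, the saddle point's and those of the minima on both sides, the barrier in electronic energy above the separated molecules in the gas phase comes to 20.2 kcal/mol at B3LYP-D3(BJ)/def2-SVP, 25.4 kcal/mol at M06-2X/def2-TZVP, 26.6 kcal/mol at ωB97X-D/def2-TZVP and 25.5 kcal/mol at ωB97M-V/def2-TZVP. Two of these values can also be stated as shifts. In the computed energies, going from B3LYP-D3(BJ)/def2-SVP to M06-2X/def2-TZVP//B3LYP-D3(BJ)/def2-SVP, in electronic energy in the gas phase, raises the barrier, counted from the separated molecules, by 5.2 kcal/mol. For the other functional, going from B3LYP-D3(BJ)/def2-SVP to ωB97X-D/def2-TZVP//B3LYP-D3(BJ)/def2-SVP, in electronic energy in the gas phase, raises the barrier, counted from the separated molecules, by 6.3 kcal/mol.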